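`CC[CH:7]=[N+:9]=[N-:6].C[C:8]#[C:2]CC#N`

The ring to keep in view has five atoms, C7, N9, N6, C2 and C8, drawn here for the cyanomethyl member: `CC[CH:7]=[N+:9]=[N-:6].C[C:8]#[C:2]CC#N>>CC[C@H:7]1[N:9]=[N:6][C:2](CC#N)=[C:8]1C`. Two new bonds close it, C7-C8 and N6-C2. In the drawing C7-N9 drops to a single bond, and the triple bond C8-C2 comes out double. C7 carries an ethyl group and C8 a methyl group in both reactions. The one thing that differs is the group on C2: `C[C:8]#[C:2]CC#N` has cyanomethyl there, `C[C:8]#[C:2]c1ncco1` has oxazol-2-yl, and `CCC=[N+]=[N-]` meets each of them. C2 gains a bond in this step. The group sits right on a reacting atom, then, and not merely next to one.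

Open questions for myself. Does the swap on C2 touch the barrier at all? Which new bond answers to it at the transition state, N6-C2 on the carbon that carries the group, or C7-C8 on its neighbour? How evenly do the two bonds change in each member? And does the end of the step shift?

Barrier now. The setting, unless another is named: electronic energy, ωB97M-V/def2-TZVP//B3LYP-D3(BJ)/def2-SVP, the gas phase, with a barrier measured from the complex of the two partners. The calculation comes to a barrier of 18.2 kcal/mol in electronic energy above the complex of the two partners at ωB97M-V/def2-TZVP//B3LYP-D3(BJ)/def2-SVP in the gas phase for the cyanomethyl member. The partner with the ring on C2 comes to a barrier of 19.2 kcal/mol in electronic energy above the complex of the two partners at ωB97M-V/def2-TZVP//B3LYP-D3(BJ)/def2-SVP in the gas phase for the oxazol-2-yl member. Side by side, the barrier in electronic energy above the complex of the two partners at ωB97M-V/def2-TZVP//B3LYP-D3(BJ)/def2-SVP in the gas phase of the oxazol-2-yl member lies 1.1 kcal/mol above that of the cyanomethyl member.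

On to the saddle points. The group stands on C2. The bond to look at next is N6-C2, the one that reaches that carbon. N6-C2 at the transition state of the cyanomethyl member, 2.33 Å, is shorter than that bond at the transition state of the oxazol-2-yl member, 2.44 Å. Now the other new bond, C7-C8, which reaches the neighbour of C2. C7-C8 at the transition state of the cyanomethyl member, 2.29 Å, is longer than that bond at the transition state of the oxazol-2-yl member, 2.20 Å.

Bond orders come in here. The bond orders are of Wiberg's kind, in the IAO basis, at B3LYP-D3(BJ)/def2-SVP. How much of their change have the two new bonds made at the transition state, taken as a mean? The mean share of their change in bond order that the two forming bonds have made at the transition state of the cyanomethyl member, 25%, and that at the transition state of the oxazol-2-yl member, 25%, are about the same. As for the position on the path, the transition state is early in both members. And how evenly do the two change? The synchronicity at the transition state of the cyanomethyl member, 0.86, is larger than that at the transition state of the oxazol-2-yl member, 0.73.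

Where does the step end? Each product is a ring of five atoms with C2 double-bonded to C8. The reaction energy in electronic energy between the minima at the two ends of the path at ωB97M-V/def2-TZVP//B3LYP-D3(BJ)/def2-SVP in the gas phase for the cyanomethyl member, -56.3 kcal/mol, and that for the oxazol-2-yl member, -55.8 kcal/mol, are about the same.

One more pair of barriers goes in these notes. The first is a barrier of 16.5 kcal/mol in electronic energy above the complex of the two partners at B3LYP-D3(BJ)/def2-SVP in the gas phase for the cyanomethyl member. The second is a barrier of 18.2 kcal/mol in electronic energy above the complex of the two partners at B3LYP-D3(BJ)/def2-SVP in the gas phase for the oxazol-2-yl member.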